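I start with what is drawn. The dipole `[O-:3][N+:9]#[C:1]C1CC1` carries a cyclopropyl ring on C1, and C1 is joined to N9, which bears O3. The alkene `[CH2:5]=[C:2](C)C` has two methyl groups on C2 and a plain methylene end at C5. C1-C2 forms and O3-C5 forms, so a ring closes, giving `CC1(C)CON=C1C1CC1`. The reacting atoms form a ring of five atoms at the saddle point.

How high is the climb? The forecaster reasoned that the cyclopropyl group is a mild donor that should steady the dipole slightly. It reasoned that this would nudge the barrier up a little. The forecaster thought the two methyl groups on C2 would get in the way where the carbon-carbon bond is made, and it expected a barrier typical of such additions onto simple alkenes or slightly above. For the reaction energy, the forecaster argued that two pi bonds would become two sigma bonds, and it expected a strongly exothermic ring closure.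

Now I need a convention: the level is ωB97M-V/def2-TZVP//B3LYP-D3(BJ)/def2-SVP in the gas phase and the energies are given in electronic energy, unless something else is named; a barrier is counted from the separated molecules. On the same geometries, the barrier in electronic energy above the separated molecules in the gas phase, always with the saddle point and the minima on both sides as optimised at B3LYP-D3(BJ)/def2-SVP, comes to 12.9 kcal/mol at B3LYP-D3(BJ)/def2-SVP, 15.7 kcal/mol at B3LYP-D3(BJ)/def2-TZVP, 19.4 kcal/mol at ωB97X-D/def2-TZVP and 17.4 kcal/mol at ωB97M-V/def2-TZVP. As to the height, the blind forecast of 13.0 kcal/mol for the barrier in electronic energy above the separated molecules at ωB97M-V/def2-TZVP//B3LYP-D3(BJ)/def2-SVP in the gas phase was 4.4 kcal/mol too low. The blind forecast of -45.0 kcal/mol for the reaction energy in electronic energy between the separate, relaxed molecules of the two sides at ωB97M-V/def2-TZVP//B3LYP-D3(BJ)/def2-SVP in the gas phase was 2.3 kcal/mol too high.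

Next I walk through the kinds of energy. With vibrations in their ground state, going from electronic energy to electronic energy with zero-point energy at B3LYP-D3(BJ)/def2-SVP in the gas phase raises the barrier, counted from the separated molecules, by 1.1 kcal/mol. One step on, going from electronic energy to enthalpy at B3LYP-D3(BJ)/def2-SVP in the gas phase moves the barrier, counted from the separated molecules, by 0.4 kcal/mol, which counts as about the same. Then comes the free energy: going from electronic energy to free energy (harmonic, 1 atm) at B3LYP-D3(BJ)/def2-SVP in the gas phase raises the barrier, counted from the separated molecules, by 13.4 kcal/mol. That leaves me with a barrier of 30.9 kcal/mol in free energy (harmonic, 1 atm) above the separated molecules at ωB97M-V/def2-TZVP//B3LYP-D3(BJ)/def2-SVP in the gas phase.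

What about the soft vibrations? In the treatment after Grimme, each vibration's entropy lies between that of a harmonic oscillator and that of a free rotor, closer to the rotor the softer the vibration, while zero-point energy and enthalpy stay harmonic. With it I get a barrier of 31.3 kcal/mol in free energy (low modes after Grimme, 1 atm) above the separated molecules at ωB97M-V/def2-TZVP//B3LYP-D3(BJ)/def2-SVP in the gas phase. I finish with the other standard state, where the harmonic count gives a barrier of 29.0 kcal/mol in free energy (harmonic, 1 M) above the separated molecules at ωB97M-V/def2-TZVP//B3LYP-D3(BJ)/def2-SVP in the gas phase.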